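In `COC(=O)[N-:9][N+:7](C)=[CH2:5].Cl[C:2]#[CH:1]>>COC(=O)[N:9]1[N:7](C)[CH2:5][CH:1]=[C:2]1Cl`, two bonds have to be made, C5-C1 and N9-C2, and the drawing shows none that breaks outright. As drawn, from left to right, this step is a 1,3-dipolar cycloaddition of an azomethine imine to an alkyne. The azomethine imine is an open chain of three atoms: the methylene carbon C5, double-bonded to N7, and N9, single-bonded to N7. N7 carries a methyl group and the formal positive charge, while N9 carries the formal negative charge and a methoxycarbonyl group. The other molecule is chloroacetylene, in which C2, the partner of N9, bears the chlorine, and C1, the partner of C5, bears the hydrogen. C5-N7 drops to a single bond, and C1-C2 drops from a triple to a double bond. The product is a neutral five-membered ring in which N7 and N9 stand adjacent, C5 is a methylene carbon between N7 and C1, and C2 is an alkene carbon bearing the chlorine and bonded to N9. Barriers are heights above the separated molecules; the geometries are those optimised in the gas phase, and a solvent model enters by single-point energies on them; every barrier here is an electronic energy at B3LYP-D3(BJ)/def2-SVP. This step's barrier is 3.1 kcal/mol in the gas phase and 4.7 kcal/mol in a conductor-like polarizable continuum model of toluene: a change of +1.6 kcal/mol. Among the steps counted for the class, 187 in all, the median of the shifts is +1.7 kcal/mol, and +1.0 kcal/mol to +3.0 kcal/mol is the span of eight in ten; this step is one of the counted; it lies within that span. Should a further step of the class come up, the estimate of the barrier in the conductor-like model of toluene is the value in the gas phase plus 1.7 kcal/mol; that estimate has a margin of 1.3 kcal/mol, the span's greatest distance from the median; the margin speaks of the shift alone and leaves open whether the continuum model is right; more than half of the median shift is margin here (1.3 kcal/mol of 1.7 kcal/mol): the direction carries to a further step, the size much less so. For the step at hand, 3.1 kcal/mol plus 1.7 kcal/mol gives 4.8 kcal/mol, beside 4.7 kcal/mol computed in the conductor-like model of toluene, a distance of 0.1 kcal/mol, inside the margin; with nothing added the gap would be 1.6 kcal/mol.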